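Groups at the reacting atoms in `[N-:1]=[N+:5]=[O:2].C[C:7](Oc1ccccc1)=[CH2:9]>>C[C@:7]1(Oc2ccccc2)[O:2][N:5]=[N:1][CH2:9]1`: C7 carries a methyl group and a phenoxy group, and C9 is a bare methylene end with two hydrogens. On the other partner, N1 is one terminus with a formal minus charge, O2 is the other terminus with no formal charge, and N5 between them carries a formal plus charge. As drawn, from left to right, this step is a 1,3-dipolar cycloaddition of nitrous oxide to an alkene. Left side, two molecules: nitrous oxide `[N-:1]=[N+:5]=[O:2]`, a three-atom chain with two double bonds as drawn, and the alkene `[CH2:9]=[C:7](C)Oc1ccccc1`, whose double bond is C7-C9. Right side, one molecule: `C[C@@:7]1(Oc2ccccc2)[CH2:9][N:1]=[N:5][O:2]1`, a five-membered ring of one oxygen, two nitrogens and two carbons. New on the product side are O2-C7, joining the oxygen end of the chain to the substituted alkene carbon, and N1-C9, joining the nitrogen end to the methylene carbon. O2-N5 drops to a single bond, and C7-C9 drops to a single bond. No bond is gone outright. In the product, C7 is a stereocentre bearing the methyl group, the phenoxy group, O2 and C9, drawn as one configuration. N1 and N5 have no formal charges there. By reaction energy is meant the difference between the separate, relaxed molecules of the two sides; the two levels differ in how the energy is computed, not in the structures: the geometries are those of B3LYP-D3(BJ)/def2-SVP; the energies are electronic, in the gas phase. The reaction energy of this step is -6.4 kcal/mol at B3LYP/def2-SVP, -10.7 kcal/mol at B3LYP-D3(BJ)/def2-SVP; the shift is -4.3 kcal/mol. Within the class, over 284 counted steps, the median shift is -5.0 kcal/mol, with eight of ten between -6.1 kcal/mol and -4.0 kcal/mol; this step, one of those counted, lies inside that span. As to a further step of the class, the reaction energy at B3LYP-D3(BJ)/def2-SVP is estimated as the one at B3LYP/def2-SVP less 5.0 kcal/mol, allowing 1.1 kcal/mol, that span's farthest reach from its median; such a margin covers the move from one level to the other and says nothing of the error left at the second. For this step the rule yields -6.4 kcal/mol less 5.0 kcal/mol, that is -11.4 kcal/mol, against -10.7 kcal/mol at B3LYP-D3(BJ)/def2-SVP, a gap of 0.7 kcal/mol, inside the margin; taken over unchanged, the value at B3LYP/def2-SVP would lie 4.3 kcal/mol from the one at B3LYP-D3(BJ)/def2-SVP.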